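A methyl group and a fluorophenyl group sit on the two alkyne carbons in the reaction `[CH:8]#[N+:4][CH2-:1].C[C:5]#[C:6]c1cccc(F)c1>>C[C:5]1=[C:6](c2cccc(F)c2)[CH2:1][N:4]=[CH:8]1`. As drawn, from left to right, this step is a 1,3-dipolar cycloaddition of a nitrile ylide to an alkyne.

The ylide is an open chain of three heavy atoms that carries hydrogen alone. C8 bears one hydrogen and is joined by a triple bond to N4, the atom with the formal positive charge. N4 is joined by a single bond to the methylene end C1, the atom with the formal negative charge. The alkyne has two different ends. C5 bears the methyl group. C6 bears the fluorophenyl group, in which the fluorine stands meta to the alkyne.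

As drawn, the ylide's two end carbons each take one alkyne carbon: C8 pairs with the methyl-bearing C5, and C1 pairs with the aryl-bearing C6. Two bonds form in this step, C8-C5 and C1-C6. The triple bond C5-C6 drops to a double bond.

What is new in the product is a neutral five-membered ring containing one nitrogen, with both formal charges gone. The methyl and fluorophenyl groups stay on the ring's carbon-carbon double bond. C1 is now a ring methylene between N4 and C6, and C8 keeps its hydrogen and holds a double bond to N4.

Electronic energies in the gas phase, barriers from the separated molecules; both levels on geometries from B3LYP-D3(BJ)/def2-SVP. This step's barrier is 7.7 kcal/mol at B3LYP-D3(BJ)/def2-SVP and 9.2 kcal/mol at B3LYP-D3(BJ)/def2-TZVP: it moves by +1.5 kcal/mol. The class's own record, 50 steps computed alike: a median move of +1.6 kcal/mol, eight of ten from +1.3 kcal/mol to +2.2 kcal/mol: this step lies inside that span. In eight of ten or more of these steps the class's median, added to the barrier at B3LYP-D3(BJ)/def2-SVP, gave the barrier at B3LYP-D3(BJ)/def2-TZVP to within 0.6 kcal/mol: on a next step of the class computed alike allow for that much. For this step too the sum came within the allowance: 9.3 kcal/mol, 0.1 kcal/mol from its barrier at B3LYP-D3(BJ)/def2-TZVP; taken as it is, the barrier at B3LYP-D3(BJ)/def2-SVP misses that at B3LYP-D3(BJ)/def2-TZVP by 1.5 kcal/mol; this step is itself among the 50 steps counted.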